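Notes to self. The forecaster could see the structures, the bonds that change, the level and the medium; it could see no number of the calculation. The reaction as drawn: `N1(CCN(CCCn2ncc([c:6]([Cl:5])c2=O)N2CCN(CC2)C(=O)c2occc2)CC1)c1ccccc1Cl.C[S-:7]>>c1ccc(c(N2CCN(CC2)CCCn2c([c:6](c(N3CCN(CC3)C(c3ccco3)=O)cn2)[S:7]C)=O)c1)Cl.[Cl-:5]`

What happens here is an attack by an anion at a halogen-bearing aromatic carbon.

Reading the drawing: the substrate carries a six-membered ring with two adjacent nitrogens and a carbonyl. C6 bears Cl5 and stands between the carbonyl carbon and the ring carbon that bears a piperazine nitrogen. The negative charge of the methanethiolate sits on S7. C6-S7 forms and C6-Cl5 breaks. The other chlorine, on the benzene ring of the side chain, keeps its bond.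

The forecaster reasoned that the two ring nitrogens and the lactam carbonyl made the ring electron-poor. It judged the site not ideally activated all the same. The forecaster expected the piperazine nitrogen to donate into the ring where the charge would build up. That donation should raise the barrier. The forecaster also thought that the ring would lose conjugation as charge moved in from sulfur. It assumed that the ring could hold charge only modestly and that chloride was a good leaving group. Any addition intermediate should then be shallow or absent. The forecaster pictured a single transition state for the whole displacement. There the sulfur bond should be largely formed and the chlorine bond noticeably stretched.

The source of both energies and geometries is OrbMol v2, a neural network potential. Barriers start from the two partners' complex, as gas-phase electronic energy.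

How high is the climb? The step comes with a 16.2 kcal/mol barrier. The blind forecast of 20.0 kcal/mol for the barrier came out 3.8 kcal/mol too high. Across the whole step the computation yields a reaction energy that comes to -29.0 kcal/mol from the first minimum to the last, where the products stay together as one complex. One conformer and arrangement of the partners was followed, and a lower one may exist.

Now the geometry. Wiberg bond orders and charges were computed with GFN2-xTB. Take the bond that forms: the calculation yields C6-S7 at 1.76 Å at the path's product end. The saddle point shows C6-S7 of length 2.35 Å at the transition state. The guess of 2.15 Å for C6-S7 turned out 0.20 Å too short. The bonding there comes with C6-S7 with a bond order of 0.40, beside C6-Cl5 with a bond order of 0.91.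

Then the bond that breaks. The reactant side has C6-Cl5 at 1.74 Å at the reactant end. The saddle point shows C6-Cl5 measuring 1.78 Å in the transition state. The guess of 2.05 Å for C6-Cl5 ended up 0.27 Å too long. The potential stands in for ωB97M-V with def2-TZVPD. To agree with DFT on steps of this kind, the energy of the saddle point was lowered by three tenths of a kcal/mol.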